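The first reaction is drawn as `C[C:2]#[N:5].C#[C:12][OH:3]>>C#[C:12]/[N:5]=[C:2](/C)[OH:3]`, and the second reaction as `C[C:4]1([CH3:10])N[CH:1]1O.[CH:6]#[CH:7]>>C[C:4](N[CH:1](O)[CH:7]=[CH2:6])=[CH2:10]`. How do the barriers of the two stand against each other, for acetonitrile meeting ethynol and for a hydroxyl-bearing dimethyl aziridine meeting acetylene, in electronic energy and in free energy?

The first reaction is built from acetonitrile and ethynol. Acetonitrile, `C[C:2]#[N:5]`, has a methyl group on the nitrile carbon C2, and C2 is joined to the nitrogen N5 by a triple bond. N5 carries nothing else. Ethynol, `C#[C:12][OH:3]`, is acetylene with one hydrogen replaced by a hydroxyl group: C12 is one end of a carbon-carbon triple bond, the other end is a terminal carbon bearing one hydrogen, and C12 also holds the oxygen O3. In the product, `C#[C:12]/[N:5]=[C:2](/C)[OH:3]`, the changes all lie among the four named atoms. N5-C12 forms, and the nitrile nitrogen now stands on the alkyne carbon. C2-O3 forms, and the hydroxyl oxygen now stands on the former nitrile carbon. O3-C12 breaks, which takes the hydroxyl group off the alkyne. C2-N5, a triple bond in acetonitrile, stands as a double bond in the product. Traced around the named atoms, the path runs from C2 to N5, on to C12, on to O3 and back to C2, and the reacting atoms of the transition state form a ring of four atoms. The product holds two things that the reactants lack: a carbon bearing a methyl group, a hydroxyl group and a double bond to nitrogen, and an ethynyl group on that nitrogen. The carbon-carbon triple bond of ethynol stays in place, and so does the methyl group. The hydroxyl hydrogen stays on its oxygen. Of the five bonds to hydrogen in the two reactants, three in the methyl group, one at the alkyne end and one in the hydroxyl group, none changes.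

The second reaction is built from an aziridine and acetylene. The aziridine, `C[C:4]1([CH3:10])N[CH:1]1O`, is a ring of three atoms: a nitrogen bearing one hydrogen, and the two carbons C1 and C4. C1 carries a hydroxyl group and one hydrogen. C4 carries two methyl groups; the carbon of one of them is labelled C10, and H10 is one of its three hydrogens. Acetylene, `[CH:6]#[CH:7]`, is two carbons, C6 and C7, joined by a triple bond, each with one hydrogen. In the product, `C[C:4](N[CH:1](O)[CH:7]=[CH2:6])=[CH2:10]`, the ring is gone. C1-C4, the ring bond between the two carbons, breaks, and the chain that remains runs from C1 through the nitrogen to C4. C1-C7 forms, which places the acetylene carbon C7 on the carbon bearing the hydroxyl group. C10-H10 breaks, taking H10 off the methyl group, and C6-H10 forms, which puts H10 on the other acetylene carbon. C4-C10 rises to a double bond, and the methyl group has become a methylene end. C7-C6, a triple bond in acetylene, stands as a double bond in the product. Traced through the atoms that change, the path runs from H10 to C10, C4, C1, C7, C6 and back to H10, and the reacting atoms of the transition state form a ring of six atoms. The product holds a vinyl group on C1, and on the nitrogen a carbon C4 that bears a methyl group and a double bond to C10. The hydroxyl group, the hydrogen on the nitrogen and the other methyl group stay where they were.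

The drawings share some ground. In each reaction one reactant brings a triple bond that stands as a double bond in the product: the nitrile in the first reaction, acetylene in the second. Each reaction forms two bonds, each reactant set holds a hydroxyl group on carbon, and each product is an open chain with a nitrogen in it. The differences are just as plain. The first reaction breaks one bond, a carbon-oxygen bond, and the second breaks two, a carbon-carbon bond and a bond to hydrogen. The hydroxyl group changes carbon in the first reaction and keeps its carbon in the second. A ring of three atoms opens in the second reaction, and the first has no ring in its reactants. The drawings count six heavy atoms in the first reaction and eight in the second, and five bonds to hydrogen against eleven. Across the two drawings, in the second reaction a hydrogen is among the atoms whose bonds form or break, in the first reaction none is; both start from two molecules and end as one; the two are paired because their electronic barriers lie within 5.0 kcal/mol, their heavy atoms within three, they share no molecule and are not of one class. All barriers here stand at ωB97M-V/def2-TZVP on geometries from B3LYP-D3(BJ)/def2-SVP in the gas phase; each barrier is counted from the separated molecules. Temperature 298.15 K; zero-point and thermal terms from a frequency calculation at B3LYP-D3(BJ)/def2-SVP. From electronic energy to free energy, the first reaction's barrier in kcal/mol reads 67.1 (electronic energy), 67.6 (zero-point energy added), 66.4 (enthalpy), 78.1 (free energy, harmonic, 1 atm), 76.2 (free energy, low modes after Grimme, 1 M). The barrier of the second reaction, kind by kind, in kcal/mol: 66.3 (electronic energy), 64.4 (with zero-point energy), 63.4 (enthalpy), 74.6 (free energy, harmonic, 1 atm), 72.8 (free energy, low modes after Grimme, 1 M). Moving the standard state from 1 atm to 1 M lowers both free-energy barriers by 1.9 kcal/mol at 298.15 K (RT ln 24.46): in each reaction two molecules become one saddle point. Apart from the standard state, the last step moves the first reaction's barrier by 0.0 and the second's by +0.1 kcal/mol: the low modes' treatment after Grimme. In electronic energy the two barriers lie within 1.0 kcal/mol of each other; in free energy (low modes after Grimme, 1 M) the first reaction's is the higher by 3.4 kcal/mol. Step by step, the first reaction's barrier less the second's changes by +2.4 with zero-point energy, by -0.2 on the way to enthalpy, by +0.5 on the way to free energy and by -0.1 kcal/mol in the last step: together +2.6 kcal/mol, from +0.8 kcal/mol in electronic energy to +3.4 kcal/mol in free energy (low modes after Grimme, 1 M); a plus raises the first reaction's barrier against the second's. Of the four steps zero-point energy moves the gap most; that step leads in 57 of every 100 pairs of this kind (a hydrogen at the changing bonds in one reaction alone; both from two molecules to one) drawn as this one is, computed alike, in which one step leads at all. Adding zero-point energy moves the second reaction's barrier by -1.9 and the first reaction's by +0.5 kcal/mol: the second reaction's step is the lower by 2.4 kcal/mol. The bond C10-H10 sits in one of the two methyl groups on the ring carbon C4 of the aziridine. In the calculation, above 2,500 cm-1 the first reaction has five modes in the two separate molecules and five at the saddle point, the second eleven and ten; in both the first count equals the number of bonds to hydrogen atoms; C10-H10, the one bond to hydrogen that breaks in the second reaction, stands beside one such mode that is missing at its saddle point; the first reaction has no bond to hydrogen that breaks and keeps every such mode. Taking the stretches of bonds to hydrogen apart from everything else, the first reaction's zero-point step has -0.6 from the modes above 2,500 cm-1 and +1.1 kcal/mol from all other modes together, the second's -4.8 and +2.9 kcal/mol: the part of the modes above 2,500 cm-1 is the lower in the second reaction, by 4.2 kcal/mol. With acetonitrile and ethynol on one side and the aziridine and acetylene on the other, as in 67 of 100 pairs of this kind, the reaction with a hydrogen among the atoms whose bonds form or break has the lower zero-point step; this share is counted over all pairs of the kind, and asks only which zero-point step is the lower. In the second reaction one stretch of a bond to hydrogen, a mode above 2,500 cm-1, is there in the two separate molecules and not at the saddle point: that of the bond that breaks; its zero-point energy comes off the barrier; the modes above 2,500 cm-1 put 4.2 kcal/mol between the two zero-point steps, and all other modes together take back 1.8 kcal/mol of it.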